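Looking at the two molecules, the forecaster thought at once of a cycloaddition that would close a ring from a four-carbon chain and a two-carbon unit. The reaction as drawn is `CO/[CH:6]=[CH:2]/[CH:7]=[CH2:3].O=C/[CH:9]=[CH:1]/Cl>>CO[C@@H:6]1[CH:2]=[CH:7][CH2:3][C@H:1](Cl)[C@H:9]1C=O`. For my own bookkeeping: partner A is `[CH2:3]=[CH:7]/[CH:2]=[CH:6]/OC`, which bears C2, C3, C6 and C7, and partner B is `O=C/[CH:9]=[CH:1]/Cl`, which bears C1 and C9. On the drawn structures the methoxy group stands on C6, the aldehyde group on C9 and the chlorine on C1. Two new bonds form, C3-C1 and C6-C9, and the product is a six-membered carbocycle.

Now the reasoning I want to be able to redo myself. The forecaster reasoned that the methoxy group would push electron density along the chain toward the unsubstituted end, C3. It reasoned that the aldehyde group would pull density out of the double bond of the other molecule, so that C1 should be the carbon that takes electrons best. To the forecaster, the C3-C1 pairing was the strongest match between a giving and a taking carbon, so that bond was expected to be the closer contact at the saddle point. The C6-C9 contact should then be left much more open, in the forecaster's view, since it would join two carbons that both carry substituents. For the height of the climb, the forecaster argued that a pair so well suited to each other should react over a middling barrier. The forecaster judged that both new bonds would still be long compared with the product and that the ring would be unclosed, so the transition state was expected to be early.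

On to the calculation, geometry before energy. The reacting atoms form a ring of six atoms at the saddle point, in the exo arrangement with the aldehyde carbonyl group s-cis to the reacting double bond beside it. The optimised saddle point has C3-C1 measuring 2.01 Å at the transition state. On that distance, the forecast of 2.08 Å for C3-C1 is 0.07 Å longer than the calculated value and counts as a hit. For reference, the same contact ends as C3-C1 measuring 1.52 Å at the product end of the path. The other new contact comes out as C6-C9 measuring 2.69 Å at the transition state. The forecast of 2.75 Å for C6-C9 is 0.06 Å longer than the calculated value and counts as a hit. At the far end the structure shows C6-C9 measuring 1.57 Å at the product end of the path.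

Next question: how far has the bonding itself come? A note on definitions so I do not mix things up later: bond orders are Wiberg bond orders in the IAO basis and charges are IAO charges, at B3LYP-D3(BJ)/def2-SVP. In these terms, the bond order of C3-C1 at the transition state, 0.48, is larger than that of C6-C9, 0.16. Translated into progress, C3-C1 has covered 47% of the way to its product bond order at the transition state, and C6-C9 has covered 17% of the way to its product bond order. Over both contacts, on average the two forming bonds stand at 32% of their change in bond order. The calculation also assigns a synchronicity of 0.53 at the transition state, and the path has a single stage. Regarding the position of the saddle point along the path, the blind forecast that the transition state would be early holds: this is an early transition state.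

Where do the electrons go meanwhile? By the computed charges, partner A has given up 0.24 e of charge at the transition state. The frontier orbitals are worth writing down next to that: the gap from the HOMO of partner B to the LUMO of partner A at B3LYP-D3(BJ)/def2-SVP, 6.8 eV, is larger than the gap from the HOMO of partner A to the LUMO of partner B at B3LYP-D3(BJ)/def2-SVP, 3.5 eV.

Last, the energies. The convention for these notes: unless something else is named, an energy here is an electronic energy at ωB97M-V/def2-TZVP on geometries from B3LYP-D3(BJ)/def2-SVP in the gas phase, and a barrier is counted from the separated molecules. The overall change from reactants to product is a -41.3 kcal/mol reaction energy in electronic energy between the separate, relaxed molecules of the two sides at ωB97M-V/def2-TZVP//B3LYP-D3(BJ)/def2-SVP in the gas phase. At the level of the geometry there is a split of the climb into parts: the 15.5 kcal/mol of electronic energy to distort partner A, the 14.1 kcal/mol of electronic energy to distort partner B and the electronic interaction energy of -20.4 kcal/mol between them add up to the barrier of 9.2 kcal/mol in electronic energy above the separated molecules at B3LYP-D3(BJ)/def2-SVP in the gas phase. The single-point energy on the same saddle point yields a barrier of 16.6 kcal/mol in electronic energy above the separated molecules at ωB97M-V/def2-TZVP//B3LYP-D3(BJ)/def2-SVP in the gas phase. For this height, the blind forecast of 17.0 kcal/mol for the barrier in electronic energy above the separated molecules at ωB97M-V/def2-TZVP//B3LYP-D3(BJ)/def2-SVP in the gas phase lies 0.4 kcal/mol over the calculated value and counts as a hit.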